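Let us put on the board what the forecaster could see, and what not. It saw the two reactants, `[H]/N=[C:6](\C)[OH:3]` and `C=[C:1]=[CH:8]N`, and the single product, `[H]/N=[C:6](\C)[C@H:8](N)[C:1](=C)[OH:3]`. It was told which bonds change, and it saw no number of any calculation.

We read the drawings ourselves for a moment. In the reactant that holds C6, that carbon carries a hydroxyl group through O3, a methyl group and a double bond to nitrogen. In the other reactant C1 is the middle carbon of the three cumulated carbons, and C8 is the outer one that bears the amino group. In the product C6-C8 is a new bond, O3-C1 is a new bond, and C6-O3 is lost. C8-C1 is drawn double in the reactant and single in the product, so C8-C1 drops to a single bond. The four atoms C6, O3, C1 and C8 make up a ring of four at the saddle point.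

Now the forecast. The forecaster reasoned that a ring of four should give poor orbital overlap, and it reasoned that the carbon-oxygen bond to be broken should be costly to stretch. It thought that the amino group on C8 would push electrons toward C6, a mistaken premise since that group makes C1 and not C8 the nucleophilic carbon, and on that premise it thought that this polarised character would make the step cheaper than an unpolarised shift of the same kind. The barrier it expected came from weighing these two things. For the geometry, the forecaster expected the carbon-carbon contact to be the more developed of the two new bonds. It expected the new bond from oxygen to stand somewhat beyond a normal single bond. The forecaster judged that making and breaking would be about equally developed and that the two sides would lie close in energy, so it expected a central transition state.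

We turn to the geometry of the saddle point, where the calculation gives 1.91 Å for C6-C8 and 1.86 Å for O3-C1 and 1.54 Å for C6-O3 at the transition state. A word on definitions before we go to bond orders: the charges are IAO charges and the bond orders are of Wiberg's kind, in the IAO basis, at B3LYP-D3(BJ)/def2-SVP on the data set's geometries. Around the ring the calculation gives a bond order of 0.51 for C6-C8 at the transition state, a bond order of 0.42 for O3-C1 and a bond order of 0.74 for C6-O3. The fourth side of the ring shows a bond order of 1.22 for C8-C1. On how far each has changed: C6-C8 has made 53% of its change in bond order, and O3-C1 has made 41% of its change in bond order. C6-O3 has made 32% of its change in bond order. Over the ring as a whole, on average the three forming and breaking bonds stand at 42% of their change in bond order, and the calculation gives a synchronicity of 0.87 at the transition state. The charges we write beside the atoms are a charge of 0.32 e on C6 at the transition state and a charge of -0.45 e on O3.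

Next we need the energies, and with them a convention: barriers are counted from the separate reactants, each as the data set optimised it on its own; unless something else is named they are given in electronic energy, in the gas phase, at B3LYP-D3/TZVP. Bond orders and charges are ours, at B3LYP-D3(BJ)/def2-SVP on the geometries of the RGD1 data set; the energies are that set's own, at B3LYP-D3/TZVP; the set assigned the saddle point to this reaction with a trained classifier, and it reports no path followed from it at a DFT level. For the climb the calculation gives a barrier of 62.5 kcal/mol in electronic energy at B3LYP-D3/TZVP in the gas phase (above the separate reactants, each as the data set optimised it on its own). Between the two sides it gives a -20.5 kcal/mol reaction energy in electronic energy at B3LYP-D3/TZVP in the gas phase (between the molecules of the two sides, each as the data set optimised it on its own). At this level the calculation puts the product further below the separate reactants than the forecast of two sides close in energy had it. For the way back it gives a reverse barrier of 83.0 kcal/mol in electronic energy at B3LYP-D3/TZVP in the gas phase (above the product as the data set optimised it on its own).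

That leaves the verdicts, item by item. On the barrier: the blind forecast of 36.0 kcal/mol for the barrier in electronic energy at B3LYP-D3/TZVP in the gas phase (above the separate reactants, each as the data set optimised it on its own) came out 26.5 kcal/mol too low. On the carbon-carbon distance: the blind forecast of 2.10 Å for C6-C8 at the transition state came out 0.19 Å too long. On the oxygen-carbon distance: the forecast of 1.90 Å for O3-C1 came out 0.04 Å too long, which counts as a hit. On the place of the saddle point: the blind forecast that the transition state would be central holds: the saddle point is central.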